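What do the drawn structures alone say? In `C[CH2:1][CH:4](C)[NH2:2]` the carbon C4 bears a methyl group, the amino nitrogen N2 and the methylene carbon C1, which belongs to an ethyl group. N2 holds the hydrogen H2. The second molecule, `[H]/[N:11]=[N:3]\[NH2:8]`, is a chain of three nitrogen atoms: N11 is doubly bonded to the middle atom N3, and N3 is singly bonded to the terminal N8, which holds H8.

What has to happen to reach `[H]/[N:2]=[CH:4]/C`, `C[CH3:1]` and `[H]/[N:11]=[NH+:3]\[NH-:8]`? C4-C1 breaks, and C1-H8 forms, so the ethyl group leaves as ethane. N8-H8 breaks, which leaves a formal negative charge on N8. N2-H2 breaks and H2-N3 forms, which puts a formal positive charge on N3. C4-N2 rises to a double bond. Three bonds break and two form in the same step.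

A sceptic now asks what a barrier for such a step is worth as a single number. The saddle point and the minima on both sides were optimised at B3LYP-D3(BJ)/def2-SVP; every other level named below is a single point on those structures. The convention comes next: unless something else is named, an energy here is an electronic energy at B3LYP-D3(BJ)/def2-SVP in the gas phase, and a barrier is counted from the separated molecules.

How does the barrier respond when that level is exchanged for another? Take the same functional and basis set with the dispersion term left out: in electronic energy in the gas phase, the change from B3LYP-D3(BJ)/def2-SVP to B3LYP/def2-SVP//B3LYP-D3(BJ)/def2-SVP raises the barrier, counted from the separated molecules, by 5.2 kcal/mol. What does the next level do? As computed, in electronic energy in the gas phase, the change from B3LYP-D3(BJ)/def2-SVP to M06-2X/def2-TZVP//B3LYP-D3(BJ)/def2-SVP raises the barrier, counted from the separated molecules, by 11.2 kcal/mol. And the remaining one? Here, in electronic energy in the gas phase, the change from B3LYP-D3(BJ)/def2-SVP to ωB97M-V/def2-TZVP//B3LYP-D3(BJ)/def2-SVP raises the barrier, counted from the separated molecules, by 12.1 kcal/mol.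

With the shifts known, which heights do they connect? In the calculation, keeping the structures of the saddle point and of the minima on both sides as B3LYP-D3(BJ)/def2-SVP gave them, the barrier in electronic energy above the separated molecules in the gas phase is 56.9 kcal/mol at B3LYP-D3(BJ)/def2-SVP, 62.1 kcal/mol at B3LYP/def2-SVP, 68.1 kcal/mol at M06-2X/def2-TZVP and 69.0 kcal/mol at ωB97M-V/def2-TZVP.

One question is left: where do the products stand relative to the reactants at each level? At the geometry's own level the step has a reaction energy of 29.8 kcal/mol in electronic energy between the separate, relaxed molecules of the two sides at B3LYP-D3(BJ)/def2-SVP in the gas phase. The single point beside it yields a reaction energy of 25.3 kcal/mol in electronic energy between the separate, relaxed molecules of the two sides at B3LYP/def2-SVP//B3LYP-D3(BJ)/def2-SVP in the gas phase. Next stands a reaction energy of 32.2 kcal/mol in electronic energy between the separate, relaxed molecules of the two sides at M06-2X/def2-TZVP//B3LYP-D3(BJ)/def2-SVP in the gas phase. The list closes with a reaction energy of 32.2 kcal/mol in electronic energy between the separate, relaxed molecules of the two sides at ωB97M-V/def2-TZVP//B3LYP-D3(BJ)/def2-SVP in the gas phase.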